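What has to happen, bond by bond, in `CO[CH:9]=[C:3]=O.CC(C)[CH:5]=[C:8]=O>>CO[C@@H:9]1[C:3](=O)[C@H:5](C(C)C)[C:8]1=O`? As drawn, from left to right, this step is a [2+2] cycloaddition of two ketenes to a cyclobutane-1,3-dione. Two bonds have to be made, C9-C8 and C3-C5, and none has to be broken outright. C9-C3 drops to a single bond, and C5-C8 drops to a single bond. Now let us take the molecules in turn. The partner on the left is methoxyketene: C9 carries a methoxy group and one hydrogen and is double-bonded to C3, and C3 carries the oxygen of that ketene. The partner on the right is isopropylketene: C5 carries an isopropyl group and one hydrogen and is double-bonded to C8, and C8 carries the other ketene oxygen. Note how the pairing runs: each substituted end, C9 or C5, bonds to the oxygen-bearing carbon of the other molecule, C8 or C3. In the product the four carbons make a four-membered ring in the order C9, C3, C5, C8. C3 and C8 stand opposite each other as the ketone carbons, and C9 and C5, also opposite each other, are the drawn stereocentres. Every barrier here is an electronic energy at B3LYP-D3(BJ)/def2-SVP; the geometries are those optimised in the gas phase, and a solvent model enters by single-point energies on them; barriers are heights above the separated molecules. This step has a barrier of 9.3 kcal/mol in the gas phase and one of 8.7 kcal/mol in a conductor-like polarizable continuum model of toluene: a change of -0.6 kcal/mol. Taking the 51 counted steps of the class together, this change of medium moves the barrier by -2.5 kcal/mol in the median; -3.5 kcal/mol to -1.7 kcal/mol covers eight of ten steps; this step, itself not counted, lies above that span. For a further step that belongs to this class, take 2.5 kcal/mol off the value in the gas phase, and the result estimates that step's barrier in the conductor-like model of toluene; that estimate has a margin of 1.0 kcal/mol, the farthest that the span runs from its median; what the margin covers is the shift's spread among the counted steps, not a model's error. With this step's own numbers the rule reads 9.3 kcal/mol less 2.5 kcal/mol, or 6.8 kcal/mol; the barrier computed in the conductor-like model of toluene is 8.7 kcal/mol; the gap, 1.9 kcal/mol, lies outside the margin; the barrier in the gas phase, left as it is, lies 0.6 kcal/mol from the value computed in the conductor-like model of toluene: nearer than the rule's estimate.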